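`CC(C)[C:6]([O:9][CH2:4][CH:8]=[CH2:1])=[S:2]>>CC(C)[C:6](=[O:9])[S:2][CH2:1][CH:8]=[CH2:4]`

`COC[C:6]([O:9][CH2:4][CH:8]=[CH2:1])=[S:2]>>COC[C:6](=[O:9])[S:2][CH2:1][CH:8]=[CH2:4]`

The two reactions drawn here belong to one class: read from left to right, each is a [3,3] rearrangement of an O-allylic thiono compound to the S-allylic thiolo compound, drawn as one step.

The single change between the two structures is the group on C6: an isopropyl group, bonded through its central carbon, in the isopropyl member; a methoxymethyl group, bonded through its methylene carbon, in the methoxymethyl member. Everything else is shared. Each reactant has C6 double-bonded to S2 and single-bonded to O9, and O9 carries an allyl chain: C4 on O9, then C8, then C1 at the alkene end. In both members S2-C1 forms and O9-C4 breaks. C6-O9 rises to a double bond, S2-C6 drops to a single bond, C4-C8 rises to a double bond, and C8-C1 drops to a single bond. No bond to C6 forms or breaks; S2 and O9, the atoms bonded to it, are where that happens. The varied group stands on C6, one atom away from each of those two. Each product has C6 double-bonded to O9 and single-bonded to S2, with the allyl chain on S2 through C1 and C4 as the new alkene end.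

The kind of energy and the level stay the same throughout: electronic energy, at B3LYP-D3(BJ)/def2-SVP; no structure is optimised anew in the solvent model: the geometries are the gas-phase ones; both members' barriers are counted from the reactant at its lowest located minimum; a gap is called only where it is larger than 1.0 kcal/mol. The members are compared by their chair transition states, and the boat ones are left out.

In the gas phase one finds a barrier of 30.1 kcal/mol for the isopropyl member and of 28.8 kcal/mol for the methoxymethyl member; between the two lies a gap of 1.3 kcal/mol, the methoxymethyl member being the lower.

In a conductor-like polarizable continuum model of acetonitrile the barrier is 28.0 kcal/mol for the isopropyl member and 27.1 kcal/mol for the methoxymethyl member: 0.9 kcal/mol apart, and so too close to call.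

The isopropyl member's barrier moves by -2.1 kcal/mol from the gas phase to the conductor-like model of acetonitrile, the methoxymethyl member's by -1.7 kcal/mol; the gap, the methoxymethyl member's barrier less the isopropyl member's, goes from -1.3 kcal/mol to -0.9 kcal/mol: a move of 0.4 kcal/mol.

Taking the counted pairs of the class together, 143 pairs of 121 reactions, the sizes of the moves have these medians: 1.6 kcal/mol for a barrier, 0.5 kcal/mol for a gap; for eight of ten gaps the move is 1.3 kcal/mol or less; counted over the 79 pairs whose gap is called in the gas phase: the same order in the conductor-like model of acetonitrile in 53, the other order in none, too close to call in 26; this pair is among those counted.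

Where a further pair of the class comes in, carry the gap over from the gas phase to the conductor-like model of acetonitrile unchanged and allow 1.3 kcal/mol, which covers eight cases of ten; the barriers themselves move at least twice as far: 1.6 kcal/mol in the median against 0.5 kcal/mol; these numbers leave aside how near the continuum model comes to the truth.

The gap of this pair moves by 0.4 kcal/mol, which lies within the 1.3 kcal/mol that covers eight cases of ten; the pair's order, called in the gas phase, comes too close to call in the conductor-like model of acetonitrile.

How often such an estimate holds was counted on some computed cases of the class; for further cases it may hold less often.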